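`C[N+:1](C)([O-:9])[CH2:6]/[CH:3]=[CH:2]/C1CC1>>C[N:1](C)[O:9][C@@H:2](C1CC1)[CH:3]=[CH2:6]`

`C[N+:1](C)([O-:9])[CH2:6]/[CH:3]=[CH:2]/c1cc(F)cc(F)c1>>C[N:1](C)[O:9][C@H:2](c1cc(F)cc(F)c1)[CH:3]=[CH2:6]`

Read from left to right, both reactions drawn here are of one class: each is a [2,3]-Meisenheimer rearrangement of an allylic amine oxide.

One group separates the two structures: the substituent on C2 is a cyclopropyl ring in the cyclopropyl member and a 3,5-difluorophenyl ring in the 3,5-difluorophenyl member. Everything else in the starting molecules is drawn alike. Each starting molecule is an amine oxide. N1 carries two methyl groups, the methylene carbon C6 and the oxygen O9, with a positive formal charge on N1 and a negative one on O9. From C6 the chain runs to C3, and C3 is joined to C2 by a double bond.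

In both reactions, the new bond C2-O9 forms and C6-N1 breaks. Along the chain, C3-C6 rises to a double bond and C2-C3 drops to a single bond. The changed group sits directly on C2, an atom that gains a bond to O9. In the cyclopropyl member, C2 is attached to one carbon of a three-membered ring. In the 3,5-difluorophenyl member, it is attached to one carbon of a benzene ring with two fluorine atoms, each separated from that carbon by one ring carbon.

Each product is a neutral hydroxylamine derivative with no formal charges. N1 keeps its two methyl groups and is bonded to O9, and O9 is bonded to C2. C2 carries a hydrogen, the changed group and a terminal vinyl group made up of C3 and C6.

Which barrier is the lower is said only for gaps over 1.0 kcal/mol; one set of geometries, from the gas phase, serves both media; the two barriers have the same kind of zero: the reactant at its lowest located minimum; the barriers are given in electronic energy, all of them at B3LYP-D3(BJ)/def2-SVP.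

The cyclopropyl member comes to a barrier of 9.9 kcal/mol in the gas phase, the 3,5-difluorophenyl member to one of 9.1 kcal/mol; at 0.8 kcal/mol apart the two are too close to call.

The barriers in a conductor-like polarizable continuum model of toluene are 12.6 kcal/mol for the cyclopropyl member and 11.5 kcal/mol for the 3,5-difluorophenyl member; between the two lies a gap of 1.1 kcal/mol, the 3,5-difluorophenyl member being the lower.

From the gas phase to the conductor-like model of toluene the cyclopropyl member's barrier moves by +2.7 kcal/mol and the 3,5-difluorophenyl member's by +2.4 kcal/mol; with its sign, as the 3,5-difluorophenyl member's barrier less the cyclopropyl member's, the gap reads -0.8 kcal/mol and then -1.1 kcal/mol: a move of 0.3 kcal/mol.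

Over 128 counted pairs, made of 81 reactions of this class, by size, the median move is 2.4 kcal/mol for a barrier and 0.5 kcal/mol for a gap, and eight gaps of ten move by 0.8 kcal/mol or less; the order that is called in the gas phase, in 64 pairs, stands in the conductor-like model of toluene in 60, is turned round in none and is too close to call in 4; this pair is one of those counted.

With a further pair of the class in view, the gap in the conductor-like model of toluene is estimated as the gap in the gas phase, plus or minus 0.8 kcal/mol in eight cases of ten; a single barrier is another matter: its median move, 2.4 kcal/mol, is at least twice the gap's, 0.5 kcal/mol; what is counted is what the change of medium does to a pair's gap, not the error of the continuum model.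

Worked on this pair: a move of 0.3 kcal/mol, within the allowance of 0.8 kcal/mol; the order of the two is too close to call in the gas phase and called in the conductor-like model of toluene, with the 3,5-difluorophenyl member the lower.

How often such an estimate holds was counted on some computed cases of the class; for further cases it may hold less often.

On the same geometries the more reliable ωB97M-V/def2-TZVP gives gas-phase barriers of 20.1 kcal/mol for the cyclopropyl member and 20.1 kcal/mol for the 3,5-difluorophenyl member.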